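What the forecaster could see was the drawing, and what it could not see was any number. The reactant, `COC(=O)O[C:8]1=[CH:4][CH2:5][N:1]=[N:2][CH2:6]1`, is a six-membered ring carrying a carbonate group. Going round the ring, C8 is double-bonded to C4, C4 is joined to C5, C5 to N1, N1 is double-bonded to N2, N2 is joined to C6, and C6 leads back to C8. The carbonate oxygen stands on C8, while C5 and C6 are the two methylene carbons bonded to nitrogen. The forecaster was also told which bonds change. C5-N1 and C6-N2 break, and the two nitrogens leave as dinitrogen. C5-C4 rises to a double bond, C8-C6 rises to a double bond, and C4-C8 drops to a single bond, which leaves the diene `C=CC(=C)OC(=O)OC`. It saw no energy, no length and no bond order.

The forecaster reasoned that expelling dinitrogen and gaining a conjugated diene should give a large driving force. It expected the transition state to sit on the reactant side of the path, an early one, with both breaking bonds longer than a normal single bond. The forecaster argued that a ring losing dinitrogen should open much more easily than one losing an alkene, since the new triple bond would be very strong and the azo unit should be weak. The forecaster pictured the oxygen on C8 donating into the forming allyl system, and it reasoned that this should bring the barrier down somewhat. The forecaster inferred a value for the barrier from these points. It argued that breaking C5-N1 would leave an allyl fragment of C5, C4 and C8 with the oxygen at its end, and it judged that fragment better stabilised than the alternative. It expected C5-N1 to be the longer of the two bonds at the transition state, and it guessed a length for each.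

Now the height of the climb. What follows is electronic energy at B3LYP-D3(BJ)/def2-TZVP on geometries from B3LYP-D3(BJ)/def2-SVP in the gas phase wherever nothing else is named, with each barrier counted from the reactant at its lowest located minimum. The calculation finds a transition state with a single imaginary frequency of 533i cm-1. The climb to it comes out as an 8.3 kcal/mol barrier in electronic energy above the reactant at its lowest located minimum at B3LYP-D3(BJ)/def2-TZVP//B3LYP-D3(BJ)/def2-SVP in the gas phase. The blind forecast of 28.0 kcal/mol for the barrier in electronic energy above the reactant at its lowest located minimum at B3LYP-D3(BJ)/def2-TZVP//B3LYP-D3(BJ)/def2-SVP in the gas phase came out 19.7 kcal/mol too high. For the whole step, the calculation gives a reaction energy of -37.2 kcal/mol in electronic energy between the separate, relaxed molecules of the two sides at B3LYP-D3(BJ)/def2-TZVP//B3LYP-D3(BJ)/def2-SVP in the gas phase.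

Next come the two bonds that break, C5-N1 at 1.50 Å at the reactant end of the path and C6-N2 at 1.50 Å. The optimised structure of the transition state has C5-N1 at 1.83 Å at the transition state. The forecast of 2.20 Å for C5-N1 came out 0.37 Å too long. Its partner on the other side of the ring stands at C6-N2 at 1.84 Å. The forecast of 2.12 Å for C6-N2 came out 0.28 Å too long. C5-N1 at the transition state, 1.83 Å, and C6-N2, 1.84 Å, are about the same.

Now the charges and the bond orders. Bond orders are Wiberg bond orders in the IAO basis and charges are IAO charges, at B3LYP-D3(BJ)/def2-SVP. For one carbon end, the calculation has C5 with a charge of -0.19 e at the reactant end of the path beside C5 with a charge of -0.21 e at the transition state. The other carbon end has C6 with a charge of -0.20 e at the reactant end of the path beside C6 with a charge of -0.23 e at the transition state. On the nitrogen side there is N1 with a charge of -0.09 e at the reactant end of the path beside N1 with a charge of -0.06 e at the transition state. Its neighbour has N2 with a charge of -0.09 e at the reactant end of the path beside N2 with a charge of -0.06 e at the transition state.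

Then there is the motion that carries the molecule over the top. In that motion, C5-N1 makes up 52% of the stretching of the two breaking bonds in the imaginary mode, and C6-N2 makes up 48% of the stretching of the two breaking bonds in the imaginary mode. The path has a single stage, and along the path C5-N1 and C6-N2 change together.

The remaining question is how far each bond has come. The breaking bonds show C5-N1 with a bond order of 0.59 at the transition state and C6-N2 with a bond order of 0.58. The departing nitrogen pair has N2-N1 with a bond order of 2.36. Along the carbon chain stand C5-C4 with a bond order of 1.29, C8-C6 with a bond order of 1.26 and C4-C8 with a bond order of 1.52. The two breaking bonds have made 39% of their change in bond order on average. C6-N2 and C5-N1 are about equally far along at the transition state. As for the position of the transition state on the path, the blind forecast that the transition state would be early holds: this is an early transition state.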